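The problem: `[H]/[N:7]=[CH:1]/[O:3][CH2:5]CC#N>>N#CC[CH2:5][NH:7][CH:1]=[O:3]` is a single step in which the reactant `[H]/N=C/OCCC#N` rearranges to the product `N#CCCNC=O`. How high is the barrier above the reactant, and what are the lengths of the forming and the breaking bond at the transition state?

Bond orders (Wiberg, IAO basis) and IAO charges are ours, at B3LYP-D3(BJ)/def2-SVP on the geometries of the data set of Grambow, Pattanaik and Green, as is any energy named at that level. The saddle point and the energies at ωB97X-D3/def2-TZVP are that set's own: electronic energies in the gas phase, each side as the set optimised it. The set checked that the motion of the imaginary mode fits the bonds that change, and it reports no path followed down from the saddle point.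

Which bonds change? In the reactant the methylene carbon C5 is bonded to O3, and O3 to C1, which carries a double bond to N7. In the product C5 is bonded to N7 and C1 carries a double bond to O3. So N7-C5 forms and O3-C5 breaks. C1-O3 rises to a double bond, and N7-C1 drops to a single bond.

What kind of transition state is this? The four reacting atoms N7, C1, O3 and C5 form a ring of four.

What would one expect from the structures alone? The forecaster reasoned that the nitrogen lone pair would have to reach the migrating carbon from the side on which the oxygen departs. It reasoned that the carbon could not take up the inverted arrangement it prefers, so a high barrier was expected. The forecaster thought the cyano group should raise the barrier a little if anything. The forming bond was expected to be long, and the breaking bond was expected to be stretched to a somewhat smaller distance.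

How high is the barrier? The calculation gives a barrier above the reactant that comes to 59.2 kcal/mol. On the barrier: the blind forecast of 50.0 kcal/mol for the barrier was 9.2 kcal/mol too low.

Where does the product lie? The calculation gives a reaction energy of -17.3 kcal/mol. For the way back it gives a 76.5 kcal/mol reverse barrier above the product.

How long are the two bonds to C5? The calculated saddle point shows N7-C5 at 2.16 Å and O3-C5 at 2.05 Å at the transition state. On the forming bond: the forecast of 2.05 Å for N7-C5 was 0.11 Å too short, which counts as a hit. On the breaking bond: the forecast of 1.95 Å for O3-C5 was 0.10 Å too short, which counts as a hit.

How much bonding does C5 keep there? The calculation gives an N7-C5 bond order of 0.41 and an O3-C5 bond order of 0.39.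

Answer: a barrier of 59.2 kcal/mol above the reactant at ωB97X-D3/def2-TZVP; N7-C5 at 2.16 Å and O3-C5 at 2.05 Å at the transition state.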